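Let us start with what stands on the board: `CC(=O)/[C:1](C)=[S+:4]/[O-:6].FC(F)(F)OC[C:3]#[CH:2]>>CC(=O)[C@@:1]1(C)[S:4][O:6][CH:2]=[C:3]1COC(F)(F)F`. On the left, C1 carries a methyl group and an acetyl group, and it is double-bonded to S4. S4 bears a formal positive charge and holds O6, which bears a formal negative charge. In the alkyne, C2 is the terminal carbon with its hydrogen, and C3 carries a methylene group with a trifluoromethoxy group on it. Two bonds form: C1-C3 and O6-C2. C1, S4, O6, C2 and C3 then make up a five-membered ring in the product, C1-S4 drops to a single bond, and C2-C3 drops from a triple to a double bond.

The step drawn here, read from left to right, is a 1,3-dipolar cycloaddition of a sulfine (a thiocarbonyl oxide) to an alkyne. This sulfine has two forms, and this step starts from the one with the larger group on carbon across from the oxygen; its barrier and reaction energy count from that form alone.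

Now we ask what the drawing leaves open. How high is the barrier? In which kind of energy do we quote it, and from which starting point do we count it? We take these questions in turn, and we begin by fixing our terms: the level is ωB97M-V/def2-TZVP//B3LYP-D3(BJ)/def2-SVP in the gas phase, the energies are given in electronic energy and a barrier is counted from the separated molecules, unless something else is named. For this step the calculation finds a barrier that comes to 23.3 kcal/mol in electronic energy above the separated molecules at ωB97M-V/def2-TZVP//B3LYP-D3(BJ)/def2-SVP in the gas phase.

That is the bare electronic energy, and we now go through the other kinds one by one. Zero-point energy is the vibrational energy that a molecule retains even in its lowest vibrational state. With that term in place we have a barrier that comes to 24.4 kcal/mol in electronic energy with zero-point energy above the separated molecules at ωB97M-V/def2-TZVP//B3LYP-D3(BJ)/def2-SVP in the gas phase. Enthalpy is next on the board, and here we write a barrier that comes to 23.8 kcal/mol in enthalpy above the separated molecules at ωB97M-V/def2-TZVP//B3LYP-D3(BJ)/def2-SVP in the gas phase. Free energy comes after it, and the computed value is a barrier that comes to 37.9 kcal/mol in free energy (harmonic, 1 atm) above the separated molecules at ωB97M-V/def2-TZVP//B3LYP-D3(BJ)/def2-SVP in the gas phase. With the low modes treated after Grimme we reach a barrier that comes to 38.6 kcal/mol in free energy (low modes after Grimme, 1 atm) above the separated molecules at ωB97M-V/def2-TZVP//B3LYP-D3(BJ)/def2-SVP in the gas phase.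

The standard state is the last item in this list. The harmonic treatment now shows a barrier that comes to 36.0 kcal/mol in free energy (harmonic, 1 M) above the separated molecules at ωB97M-V/def2-TZVP//B3LYP-D3(BJ)/def2-SVP in the gas phase. The Grimme treatment shows a barrier that comes to 36.8 kcal/mol in free energy (low modes after Grimme, 1 M) above the separated molecules at ωB97M-V/def2-TZVP//B3LYP-D3(BJ)/def2-SVP in the gas phase.

Up to this point, every count has begun at the separated molecules. The two partners also form a complex, and that minimum at the reactant end of the path is a starting point of its own. Counting from the complex, the calculation has a barrier that comes to 27.8 kcal/mol in electronic energy above the complex of the two partners at ωB97M-V/def2-TZVP//B3LYP-D3(BJ)/def2-SVP in the gas phase. In free energy the same count yields a barrier that comes to 32.2 kcal/mol in free energy (harmonic, 1 M) above the complex of the two partners at ωB97M-V/def2-TZVP//B3LYP-D3(BJ)/def2-SVP in the gas phase.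

Where does the step lead? The path shows a -54.9 kcal/mol reaction energy in electronic energy between the minima at the two ends of the path at B3LYP-D3(BJ)/def2-SVP in the gas phase. It ends with a -46.2 kcal/mol reaction energy in electronic energy between the minima at the two ends of the path at ωB97M-V/def2-TZVP//B3LYP-D3(BJ)/def2-SVP in the gas phase.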